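`Clc1cccc([C:7](=[O:1])/[CH:9]=[CH:6]\[O:3][SiH3:2])c1`

On the left of our board, C7 carries O1 as a carbonyl oxygen and also a chlorinated aryl ring. Its neighbour C9 is double-bonded to C6, and C6 carries O3, with the silyl group around Si2 bonded to O3. Let us write the whole step down: `Clc1cccc([C:7](=[O:1])/[CH:9]=[CH:6]\[O:3][SiH3:2])c1>>Clc1cccc(/[C:7]([O:1][SiH3:2])=[CH:9]/[CH:6]=[O:3])c1`. On the right, Si2 is bonded to O1, and C6 has become an aldehyde carbon with O3 as its carbonyl oxygen.

The step drawn here, read from left to right, is a 1,5-shift of a silyl group between the two oxygens of a silyl enol ether of a 1,3-dicarbonyl compound.

O1-Si2 forms and O3-Si2 breaks. In the drawing, C7-C9 rises to a double bond and C6-O3 rises to a double bond, while O1-C7 drops to a single bond and C9-C6 drops to a single bond.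

What should such a shift cost? The forecaster pictured silicon bridging both oxygens at once in a pentacoordinate-like transition state. The forecaster reasoned that silicon tolerates such bridging well. It expected small cost from a silyl group with only hydrogens on silicon. The forecaster assumed that the reactant prefers its carbonyl turned away from the enol ether. Bringing O1 near Si2 would then add a reorganization cost to the migration itself.

Now the two sides. The forecaster judged that a ketone carbonyl is intrinsically more stable than an aldehyde carbonyl. It thought that conjugation of that carbonyl with the chlorinated ring should favour the reactant further. The product alkene would carry both the aryl ring and the oxygen, and that styrene-like conjugation should recover part of the loss. The forecaster concluded that the step should end uphill.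

What follows is electronic energy at ωB97M-V/def2-TZVP on geometries from B3LYP-D3(BJ)/def2-SVP in the gas phase wherever nothing else is named, with each barrier counted from the reactant at its lowest located minimum.

The calculation gives us a barrier of 5.8 kcal/mol in electronic energy above the reactant at its lowest located minimum at ωB97M-V/def2-TZVP//B3LYP-D3(BJ)/def2-SVP in the gas phase. On the height of this saddle point, the blind forecast of 22.0 kcal/mol for the barrier in electronic energy above the reactant at its lowest located minimum at ωB97M-V/def2-TZVP//B3LYP-D3(BJ)/def2-SVP in the gas phase came out 16.2 kcal/mol too high.

Let us walk through the kinds of energy. Zero-point energy is the vibrational energy that every molecule keeps in its lowest quantum state. With that term we write a barrier of 5.6 kcal/mol in electronic energy with zero-point energy above the reactant at its lowest located minimum at ωB97M-V/def2-TZVP//B3LYP-D3(BJ)/def2-SVP in the gas phase. Enthalpy is the next kind, with a barrier of 5.0 kcal/mol in enthalpy above the reactant at its lowest located minimum at ωB97M-V/def2-TZVP//B3LYP-D3(BJ)/def2-SVP in the gas phase. Free energy comes next, and we note a barrier of 6.6 kcal/mol in free energy (harmonic, 1 atm) above the reactant at its lowest located minimum at ωB97M-V/def2-TZVP//B3LYP-D3(BJ)/def2-SVP in the gas phase. With the low modes handled after Grimme, we reach a barrier of 6.2 kcal/mol in free energy (low modes after Grimme, 1 atm) above the reactant at its lowest located minimum at ωB97M-V/def2-TZVP//B3LYP-D3(BJ)/def2-SVP in the gas phase. Now the standard state: the harmonic treatment stands at a barrier of 6.6 kcal/mol in free energy (harmonic, 1 M) above the reactant at its lowest located minimum at ωB97M-V/def2-TZVP//B3LYP-D3(BJ)/def2-SVP in the gas phase. The Grimme treatment stands at a barrier of 6.2 kcal/mol in free energy (low modes after Grimme, 1 M) above the reactant at its lowest located minimum at ωB97M-V/def2-TZVP//B3LYP-D3(BJ)/def2-SVP in the gas phase.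

Where does the count begin? From the minimum at the reactant end of the path, we find a barrier of 5.8 kcal/mol in electronic energy above the minimum at the reactant end of the path at ωB97M-V/def2-TZVP//B3LYP-D3(BJ)/def2-SVP in the gas phase.

Where does the step lead? The step has a reaction energy in electronic energy between the minima at the two ends of the path at ωB97M-V/def2-TZVP//B3LYP-D3(BJ)/def2-SVP in the gas phase that comes to 1.2 kcal/mol. We also write down a reaction energy in electronic energy between the separate, relaxed molecules of the two sides at ωB97M-V/def2-TZVP//B3LYP-D3(BJ)/def2-SVP in the gas phase that comes to 1.2 kcal/mol. The board also carries a reaction energy in electronic energy between the minima at the two ends of the path at B3LYP-D3(BJ)/def2-SVP in the gas phase that comes to 1.0 kcal/mol. The blind forecast of 3.0 kcal/mol for the reaction energy in electronic energy between the separate, relaxed molecules of the two sides at ωB97M-V/def2-TZVP//B3LYP-D3(BJ)/def2-SVP in the gas phase came out 1.8 kcal/mol too high, which counts as a hit.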